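I start with what the forecaster had. It could see the structures, the bonds that change, the level and the medium. It could see no number from the calculation. I take the same seat and read the drawing.

The step as drawn is `C[C:9]1=[C:7](c2cc(F)cc(F)c2)[CH2:1]S[CH2:3]1>>C[c:9]1[c:7](-c2cc(F)cc(F)c2)[cH:1]s[cH:3]1.[H][H]`. As drawn, from left to right, this step is a loss of dihydrogen from a five-membered ring (a 1,4-elimination across the ring).

I walk round the ring. C1 carries H1 and is bonded to sulfur. Sulfur is bonded to C3, which carries H3. C3 is bonded to C9, C9 to C7, and C7 back to C1. That makes five ring atoms. C9 holds the methyl group. C7 holds the difluorophenyl group. C7 and C9 share the drawn double bond. H1 and H3 must leave their carbons and join. So H1-C1 breaks, C3-H3 breaks, and H1-H3 forms. I commit to that list.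

Now the forecaster's reasoning. The forecaster reasoned that stretching two strong bonds in one event would be costly. It thought that bringing two hydrogens together across the ring would add to that cost. It expected the finished ring to offset part of the bill. It inferred a figure for the barrier from that balance. The forecaster expected H1-C1 and C3-H3 to stretch alike, since both hydrogens stood on carbons next to sulfur. It guessed a length for each. The forecaster reasoned that breaking and making would stand at about the midpoint. It concluded that the transition state would be central.

I go to the calculation now. The energies need a convention: unless the sentence names something else, read every energy as electronic energy at ωB97M-V/def2-TZVP on geometries from B3LYP-D3(BJ)/def2-SVP in the gas phase and every barrier as measured from the reactant at its lowest located minimum. I begin with the two ends of the step. The step has a reaction energy of 16.5 kcal/mol at ωB97M-V/def2-TZVP//B3LYP-D3(BJ)/def2-SVP in the gas phase, in electronic energy, between the separate, relaxed molecules of the two sides.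

Next I ask what the medium does to the climb. Going from the gas phase to the SMD (solvation model based on density) continuum model of acetonitrile at B3LYP-D3(BJ)/def2-SVP, in electronic energy, moves the barrier, counted from the reactant at its lowest located minimum, by 0.8 kcal/mol: the two values count as about the same. Going from the gas phase to the SMD (solvation model based on density) continuum model of toluene at B3LYP-D3(BJ)/def2-SVP, in electronic energy, moves the barrier, counted from the reactant at its lowest located minimum, by 0.7 kcal/mol: the two values count as about the same.

Then I hold the structures and change the method. Level after level on the same structures (the saddle point and the minima on both sides, from B3LYP-D3(BJ)/def2-SVP), the barrier in electronic energy above the reactant at its lowest located minimum in the gas phase reads 59.3 kcal/mol at B3LYP-D3(BJ)/def2-SVP, 65.1 kcal/mol at M06-2X/6-311+G(d,p), 65.8 kcal/mol at ωB97X-D/6-311+G(d,p), 64.8 kcal/mol at ωB97X-D/def2-SVP and 62.7 kcal/mol at ωB97M-V/def2-TZVP. The blind forecast of 42.0 kcal/mol for the barrier in electronic energy above the reactant at its lowest located minimum at ωB97M-V/def2-TZVP//B3LYP-D3(BJ)/def2-SVP in the gas phase proved 20.7 kcal/mol too low.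

Now the stretched bonds. I start at H1-C1. The calculation has an H1-C1 distance of 1.10 Å at the reactant end of the path and an H1-C1 distance of 1.54 Å at the transition state. The forecast of 1.48 Å for H1-C1 proved 0.06 Å too short, which counts as a hit.

Then the other side. The optimised structures show a C3-H3 distance of 1.10 Å at the reactant end of the path and a C3-H3 distance of 1.55 Å at the transition state. The forecast of 1.50 Å for C3-H3 proved 0.05 Å too short, which counts as a hit. H1-C1 at the transition state, 1.54 Å, and C3-H3, 1.55 Å, are about the same.

The new bond comes next. The saddle point has an H1-H3 distance of 1.03 Å at the transition state, and the path closes on an H1-H3 distance of 0.76 Å at the product end of the path.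

I want bonding now, beyond distances. I fix the terms: the charges are IAO charges and the bond orders are of Wiberg's kind, in the IAO basis, at B3LYP-D3(BJ)/def2-SVP. At the saddle point I read an H1-C1 bond order of 0.45 at the transition state, a C3-H3 bond order of 0.44 and an H1-H3 bond order of 0.44. In the ring, the same point carries a C1-C7 bond order of 1.24, a C9-C3 bond order of 1.26 and a C7-C9 bond order of 1.51.

Where does the charge go? On one leaving hydrogen I find H1 with a charge of 0.14 e at the reactant end of the path and H1 with a charge of 0.01 e at the transition state. On the other side I find H3 with a charge of 0.14 e at the reactant end of the path and H3 with a charge of 0.01 e at the transition state.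

One question remains: how does the path run, and how far have the bonds come? The path has a single stage. Along the path C3-H3 and H1-C1 change together. I take the breaking bonds in turn: H1-C1 has covered 52% of the way to its product bond order at the transition state, and C3-H3 has covered 53% of the way to its product bond order. The forming bond comes next: H1-H3 has covered 45% of the way to its product bond order. One figure remains: on average the three forming and breaking bonds stand at 50% of their change in bond order. Now the look of the saddle point: the blind forecast that the transition state would be central holds: this is a central transition state.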